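Which bonds have to be made and broken when the two ketenes in `FC=[C:7]=[O:1].CO[CH:5]=[C:6]=O>>CO[C@@H:5]1/[C:7](=C\F)[O:1][C:6]1=O` combine?

The step drawn here, read from left to right, is a [2+2] cycloaddition of two ketenes to a 4-alkylidene beta-lactone (the diketene type).

Two bonds form, C5-C7 and C6-O1. C5-C6 drops to a single bond, and C7-O1 drops to a single bond, and each of these two atom pairs stays joined. On the left stand fluoroketene and methoxyketene. In fluoroketene, C7 is the central ketene carbon and carries O1, while its other neighbour bears the fluorine and one hydrogen. In methoxyketene, C6 is the central ketene carbon and C5 is the end carbon. The product is a four-membered ring of C5, C7, O1 and C6. C5 bears the methoxy group and one hydrogen, and it is a stereocentre, drawn with one configuration. C6 is the ring's carbonyl carbon. C7 carries, outside the ring, the double bond to the fluorine-bearing carbon, drawn with one defined geometry.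

One set of geometries, optimised at B3LYP-D3(BJ)/def2-SVP, serves both levels; electronic energies in the gas phase are used throughout; by reaction energy is meant the difference between the separate, relaxed molecules of the two sides.

This step's reaction energy reads -48.3 kcal/mol at B3LYP-D3(BJ)/def2-SVP and -41.7 kcal/mol at B3LYP-D3(BJ)/def2-TZVP, a shift of +6.6 kcal/mol.

For this class (134 counted steps), the median shift is +6.4 kcal/mol, with eight of ten between +5.9 kcal/mol and +7.2 kcal/mol; this step, not one of those counted, lies inside that span.

As to a further step of the class, add 6.4 kcal/mol to the value at B3LYP-D3(BJ)/def2-SVP, and the result estimates its reaction energy at B3LYP-D3(BJ)/def2-TZVP; the margin is 0.8 kcal/mol, as far as that span reaches from the median; that margin is on the change of level alone.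

This step by the rule: -48.3 kcal/mol plus 6.4 kcal/mol comes to -41.9 kcal/mol; the value computed at B3LYP-D3(BJ)/def2-TZVP is -41.7 kcal/mol, a gap of 0.2 kcal/mol, inside the margin. B3LYP-D3(BJ)/def2-TZVP puts this step's reaction energy too high: on the same geometries ωB97M-V/def2-TZVP gives -48.3 kcal/mol.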